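`C[N+:7](=[CH2:6])[N-:2]C(=O)c1ccccc1.FC[C:8]#[CH:9]`

The bonds to be made are C6-C8 and N2-C9, and both can be traced by their labels in the reaction as drawn, `C[N+:7](=[CH2:6])[N-:2]C(=O)c1ccccc1.FC[C:8]#[CH:9]>>C[N:7]1[CH2:6][C:8](CF)=[CH:9][N:2]1C(=O)c1ccccc1`. As drawn, from left to right, this step is a 1,3-dipolar cycloaddition of an azomethine imine to an alkyne. On the left, C6 is a methylene end joined by a double bond to N7, which carries a methyl group and the formal positive charge. N7 has N2 as its neighbour, and N2 carries the formal negative charge and the benzoyl group. The other molecule, `[CH:9]#[C:8]CF`, holds the triple bond C8-C9, with a fluoromethyl group on C8 and a hydrogen on C9. C6-N7 drops to a single bond. C8-C9 is drawn as a double bond on the right. In the product, `C[N:7]1[CH2:6][C:8](CF)=[CH:9][N:2]1C(=O)c1ccccc1`, the atoms N2, N7, C6, C8 and C9 make up a five-membered ring, and the two nitrogens carry no formal charge.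

The saddle point of this step and the minima on both sides were optimised at B3LYP-D3(BJ)/def2-SVP. Every other level in this discussion is a single point on those geometries. How high does the saddle point stand above the starting molecules? And by how much does that figure differ from one level to the next? Here energies are given in electronic energy at B3LYP-D3(BJ)/def2-SVP in the gas phase and a barrier is counted from the separated molecules, unless something else is named.

The shifts come ahead of the barriers themselves, with the two other levels taken in the order of their names. Beginning with the first of them, from B3LYP-D3(BJ)/def2-SVP to B3LYP/def2-SVP//B3LYP-D3(BJ)/def2-SVP the barrier, counted from the separated molecules, rises by 8.4 kcal/mol; both barriers are in electronic energy in the gas phase. Turning to the remaining level, from B3LYP-D3(BJ)/def2-SVP to PBE0-D3(BJ)/def2-SVP//B3LYP-D3(BJ)/def2-SVP the barrier, counted from the separated molecules, falls by 1.3 kcal/mol; both barriers are in electronic energy in the gas phase. Both statements concern this one saddle point and these three levels alone.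

What, then, are the barriers themselves? The optimisation itself yields a barrier that comes to 2.9 kcal/mol above the separated molecules, in electronic energy at B3LYP-D3(BJ)/def2-SVP in the gas phase. The first single point carries a barrier that comes to 11.3 kcal/mol above the separated molecules, in electronic energy at B3LYP/def2-SVP//B3LYP-D3(BJ)/def2-SVP in the gas phase. The second single point carries a barrier that comes to 1.6 kcal/mol above the separated molecules, in electronic energy at PBE0-D3(BJ)/def2-SVP//B3LYP-D3(BJ)/def2-SVP in the gas phase, and for the same saddle point it also gives a barrier that comes to 10.1 kcal/mol above the complex of the two partners, in electronic energy at PBE0-D3(BJ)/def2-SVP//B3LYP-D3(BJ)/def2-SVP in the gas phase. One caution: in a basis of this size each partner borrows the other's basis functions once the two are close, which lowers the complex and the transition state by a few kcal/mol against the separated molecules (basis-set superposition).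

Now the reaction energies, taken in the same order of levels. For the ring product the optimisation yields a reaction energy that comes to -64.7 kcal/mol between the separate, relaxed molecules of the two sides, in electronic energy at B3LYP-D3(BJ)/def2-SVP in the gas phase. The first single point carries a reaction energy that comes to -56.8 kcal/mol between the separate, relaxed molecules of the two sides, in electronic energy at B3LYP/def2-SVP//B3LYP-D3(BJ)/def2-SVP in the gas phase. The second single point carries a reaction energy that comes to -73.9 kcal/mol between the separate, relaxed molecules of the two sides, in electronic energy at PBE0-D3(BJ)/def2-SVP//B3LYP-D3(BJ)/def2-SVP in the gas phase.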